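Notes to self on the ethyl shift in `C[C-]=[N+]=C(N)C(C)CC`, labelled `C[C-:4]=[N+:8]=[C:5](N)[CH:1](C)[CH2:6]C`.

Reading the drawing. C4 carries a formal negative charge and a methyl group, and it is double-bonded to N8, which carries the formal positive charge. N8 is double-bonded on its other side to C5. C5 bears an amino group and is singly bonded to C1. C1 is a carbon with one hydrogen, a methyl group, and the methylene C6, which in turn holds a terminal methyl. So C6 is the inner carbon of an ethyl group sitting on C1.

The product is `C/[C:4](=[N:8]/[C:5](N)=[CH:1]\C)[CH2:6]C`. Here C6 is attached to C4, and the link from C6 to C1 is gone. In bond terms: C6-C4 forms and C6-C1 breaks. In the drawing C5-C1 rises to a double bond, and C5-N8 drops to a single bond. The formal charges on C4 and N8 are gone in the product. The ethyl group travels from one end of the chain C1, C5, N8, C4 to the other end, and everything else stays attached where it was.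

Questions to carry along the path. Where in the stretch of bond change does the transition state lie? How high is the barrier? Do the bonds change in one go or in separate stages? Where does C6 stand between its two partners near the top, and where near the product end?

Conventions: the bond orders are of Wiberg's kind, in the IAO basis; and what follows is electronic energy at B3LYP-D3(BJ)/def2-SVP in the gas phase wherever nothing else is named, with each barrier counted from the minimum at the reactant end of the path.

On staging, along the path the bonds change in one stage. On location, the transition state lies at 43% of the stretch of the path in which the bonds change, and judged by how far the bond changes have come, the transition state is central.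

For the height, the path's own level yields a barrier in electronic energy above the minimum at the reactant end of the path at B3LYP-D3(BJ)/def2-SVP in the gas phase that comes to 56.6 kcal/mol. The single-point refinement on the same geometry yields a barrier in electronic energy above the minimum at the reactant end of the path at ωB97M-V/def2-TZVP//B3LYP-D3(BJ)/def2-SVP in the gas phase that comes to 59.4 kcal/mol.

Now the migrating carbon itself. The thing to look at just past the top is C6 held between C1 and C4, with both distances and both bond orders side by side: at 49% of the stretch of the path in which the bonds change the electronic energy at B3LYP-D3(BJ)/def2-SVP in the gas phase is 55.6 kcal/mol above the minimum at the reactant end of the path, with C6-C4 at 2.26 Å (bond order 0.49), C6-C1 at 2.19 Å (0.37).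

For each bond's own midpoint, C6-C1 reaches half of its change at 42% of the stretch of the path in which the bonds change, while C6-C4 reaches half of its change at 50% of that stretch.

Next thing to check is the product end of the stretch: what distance C6 keeps to its old partner C1, what the new contact to C4 looks like, and what energy remains. The calculation finds that at 97% of the stretch of the path in which the bonds change the electronic energy at B3LYP-D3(BJ)/def2-SVP in the gas phase is 9.4 kcal/mol above the minimum at the reactant end of the path, with C6-C4 at 1.82 Å (bond order 0.89), C6-C1 at 2.62 Å (0.02).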